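`[H]/N=C1\C[C:6](=O)[O:9][CH:4]1C`

Which bonds must be made and broken at C4, C6, H4 and O9 in `[H]/N=C1\C[C:6](=O)[O:9][CH:4]1C>>[H]/N=C(\C[CH:6]=O)[C:4](C)=[O:9]`? In this step a carbon-hydrogen bond forms, a carbon-hydrogen bond breaks, a carbon-oxygen bond breaks and a carbon-oxygen single bond becomes a double bond; the steps of its class, steps that start from one molecule, taken from two public data sets and computed anew, all share this pattern of bonds between the same elements. For the class it counts which bonds change and which of them share an atom, nothing else in the molecule; no member has more than 9 non-hydrogen atoms.

What is the starting molecule? It is a ring of five atoms: C4, O9, C6, a methylene carbon and an imine carbon, which carries a double bond to a nitrogen bearing one hydrogen. O9 links C4 to C6, and C6 also bears a carbonyl oxygen: you are looking at a lactone, with its ester group inside the ring. C4 carries the methyl group and H4, and its fourth bond goes to the imine carbon. The methylene carbon stands between the imine carbon and C6. Which bonds change? C6-O9 breaks and the ring opens. C4-H4 breaks, and C6-H4 forms. C4-O9 rises to a double bond. At the saddle point C4, H4, C6 and O9 form a ring of four atoms. What do you get? An open chain: C4 is now a ketone carbon bearing the methyl group and O9, and C6 is an aldehyde carbon bearing the former H4 and its carbonyl oxygen.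

Electronic energies in the gas phase, barriers from the minimum at the reactant end of the path; both levels on geometries from B3LYP-D3(BJ)/def2-SVP. This step's barrier reads 80.6 kcal/mol at B3LYP-D3(BJ)/def2-SVP and 82.4 kcal/mol at ωB97M-V/def2-TZVP, a move by +1.8 kcal/mol. The class's own record, 64 steps computed alike: a median move of +2.5 kcal/mol, eight of ten from +1.3 kcal/mol to +4.9 kcal/mol: this step lies inside that span. For a next step of this class computed alike, add the class's median to its barrier at B3LYP-D3(BJ)/def2-SVP and allow 2.4 kcal/mol either way for the barrier at ωB97M-V/def2-TZVP: the sum lay that near in eight of ten or more of the steps counted. Taken as it is, this step's barrier at B3LYP-D3(BJ)/def2-SVP misses the one at ωB97M-V/def2-TZVP by 1.8 kcal/mol; with the median added the sum reads 83.1 kcal/mol and misses by 0.7 kcal/mol: within the allowance. This step is one of the 64 steps counted.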